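`O=[S@@:7]1[CH2:9][CH:5]=[CH:2][C@@H:8](c2ccc(F)cc2)[O:6]1`

What happens to the bonds of this sultine when it gives up sulfur dioxide, and how high is the barrier of that step?

The ring in which the bonds change is the six-membered ring of the sultine, which runs S7, C9, C5, C2, C8, O6 and back to S7, and the step as drawn is `O=[S@@:7]1[CH2:9][CH:5]=[CH:2][C@@H:8](c2ccc(F)cc2)[O:6]1>>O=[S:7]=[O:6].Fc1ccc(/[CH:8]=[CH:2]\[CH:5]=[CH2:9])cc1`. As drawn, from left to right, this step is a retro-hetero-Diels-Alder loss of sulfur dioxide from a sultine to a diene.

Take the atoms of that ring in turn. S7 is a stereocentre: it carries an oxygen outside the ring by a double bond and holds O6 and the methylene carbon C9 by single bonds. C8, also a stereocentre, bears one hydrogen and a para-fluorophenyl group, and it is joined to O6 and C2. C5 and C2 each bear one hydrogen and share the one carbon-carbon double bond of the ring.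

Two bonds break: C9-S7 and C8-O6. C9-C5 rises to a double bond, C2-C8 rises to a double bond, and C5-C2 drops to a single bond. The new diene ends in a methylene group at C9 and carries the para-fluorophenyl group at C8. O6-S7 rises to a double bond, and S7 now bears two doubly bonded oxygens.

In this class one molecule passes through the saddle point; level, geometries and harmonic frequencies: B3LYP-D3(BJ)/def2-SVP, gas phase; both barriers count from the reactant at its lowest located minimum. The transition state computed for this step is the endo one. Vibrations keep half a quantum each even at absolute zero: the zero-point energy; its change on the way to the saddle point goes into the barrier. This step's barrier is 19.9 kcal/mol in electronic energy and 18.4 kcal/mol with zero-point energy: a correction of -1.5 kcal/mol. 324 steps counted for the class: a median correction of -1.7 kcal/mol, four in five between -1.9 kcal/mol and -1.5 kcal/mol; this step's correction lies at the upper end of that range. For a further step of the class: its electronic barrier less 1.7 kcal/mol, margin 0.2 kcal/mol: enough in at least four of five counted steps. Here: 18.2 kcal/mol with the median correction, 18.4 kcal/mol by the calculation: 0.2 kcal/mol apart, inside the margin.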